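`O=Cc1cccc([C:9]#[N+:2][S-:3])c1.Cl[C:5]#[CH:1]`

Notes to self, structures only for now. Start with what hangs on the reacting atoms. C9 carries a benzene ring, and that ring has a formyl group meta to C9, one ring carbon away from the point of attachment. N2 has no substituent of its own: it stands between C9 and S3 and bears the positive formal charge. S3 is the end of the chain and bears the negative formal charge. On the other partner, C5 carries a chlorine atom and C1 a hydrogen atom, and these are the only two substituents there.

So the two molecules are `O=Cc1cccc([C:9]#[N+:2][S-:3])c1`, a benzaldehyde with the chain C9, N2, S3 on its meta position, and `Cl[C:5]#[CH:1]`, chloroethyne, with its triple bond between C5 and C1. The whole change, with the labels in place, is `O=Cc1cccc([C:9]#[N+:2][S-:3])c1.Cl[C:5]#[CH:1]>>O=Cc1cccc(-[c:9]2[n:2][s:3][c:5](Cl)[cH:1]2)c1`.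

The two ends of the chain meet the two carbons of chloroethyne. C9-C1 forms, a new bond from the aryl-bearing carbon to the hydrogen-bearing carbon. S3-C5 forms, a new bond from sulfur to the chlorine-bearing carbon. No bond breaks. C9-N2 and C1-C5, both triple as drawn, go down in bond order and end up as ring bonds.

The product `O=Cc1cccc(-[c:9]2[cH:1][c:5](Cl)[s:3][n:2]2)c1` is an isothiazole, a five-membered ring with one nitrogen and one sulfur side by side. Going round it, the atoms run C9, N2, S3, C5, C1. The chlorine stays on C5, which now has S3 as a ring neighbour. The hydrogen stays on C1, the ring carbon between C5 and C9. The benzene ring stays on C9, next to N2, and its formyl group is unchanged, still meta to the new ring.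

For this reaction's class there is a card, counted over 41 reactions that we computed ourselves; as drawn, each is a 1,3-dipolar cycloaddition of a nitrile sulfide to an alkyne, and each has a path that joins its two ends; all of them are computed here along the path that bonds the substituted carbon of the alkyne to the sulfur end of the dipole, and pair a nitrile sulfide with a terminal alkyne; of this reaction the same holds, and the card was counted without it. A barrier counts from the separated molecules; all energies are electronic, at ωB97M-V/def2-TZVP//B3LYP-D3(BJ)/def2-SVP in the gas phase. Eight of ten barriers of the card lie between 5.6 kcal/mol and 11.5 kcal/mol; the median, 8.4 kcal/mol, is the estimate for this reaction. Tried on its own members, each left out in turn, the median of the others misses the calculated barrier by 1.9 kcal/mol on the mean; 44% of these estimates lie within two kcal/mol. Computed for this reaction itself, the barrier is 12.3 kcal/mol. This barrier lies over the upper end of the span in which eight of ten of the card's barriers lie. At 3.9 kcal/mol too low, the estimate's miss is larger than the card's mean error of 1.9 kcal/mol. At the saddle point, C9-C1 measures 2.16 Å to 2.36 Å in eight of ten of the card's reactions; the estimate, their median, is 2.24 Å, the calculated length 2.31 Å, 0.07 Å apart; S3-C5 measures 2.71 Å to 3.32 Å in eight of ten of the card's reactions; the estimate, their median, is 2.85 Å, the calculated length 2.80 Å, 0.05 Å apart. Of the two forming bonds, estimate and calculation have the same one as the longer: S3-C5. By how far its bonds have changed, this is an early transition state.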